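The forecaster saw the two drawn reactants, the drawn product, the list of bonds that change, and the level and medium of the calculation. It saw no energy, no length, no bond order and no charge. The whole step reads `Cl[C:5]([CH:2]=[CH2:3])=[CH2:7].O=C/[CH:4]=[CH:9]/c1ccco1>>O=C[C@H:4]1[CH2:7][C:5](Cl)=[CH:2][CH2:3][C@@H:9]1c1ccco1`. For the names used below, partner A is `[CH2:3]=[CH:2][C:5](=[CH2:7])Cl`, which bears C2, C3, C5 and C7, and partner B is `O=C/[CH:4]=[CH:9]/c1ccco1`, which bears C4 and C9.

The drawn structures fix the connectivity. In partner A the chain runs C3, C2, C5, C7, and the chlorine atom stands on C5. In partner B the aldehyde group hangs on C4 and the furan ring on C9. The new bond C3-C9 forms and the new bond C7-C4 forms, so a carbon ring of six members closes in the product. In the drawings C3-C2 drops to a single bond, C5-C7 drops to a single bond, C9-C4 drops to a single bond, and C2-C5 rises to a double bond that keeps the chlorine atom at one end.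

From this the forecaster reasoned about the two ends of partner B. It thought that the aldehyde group would make the carbon next but one to it, C9, the electrophilic end of the double bond. It reasoned that C4 should be the weaker site for bonding. The forecaster therefore expected C3-C9 to be the shorter of the two new bonds at the saddle point, and it expected C7-C4 to be the longer one. On the barrier, the forecaster argued that the exo arrangement should cost some favourable overlap, and it thought that the s-cis shape and the furan ring on C9 would add to the climb. As for the place of the saddle point between the two ends of the path, the guess was a central one.

The optimised saddle point is a ring of six reacting atoms, exo and with the aldehyde group s-cis to the reacting double bond beside it, and the path runs in one stage. Its nature as a saddle point rests on a single imaginary frequency of 471i cm-1. The geometry comes next, one new bond at a time. The bond to the carbon that bears the furan ring is found as C3-C9 measuring 2.17 Å at the transition state. For that distance, the forecast of 2.22 Å for C3-C9 came out 0.05 Å too long, which counts as a hit. The bond to the carbon that bears the aldehyde group appears as C7-C4 measuring 2.26 Å. The forecast of 2.42 Å for C7-C4 came out 0.16 Å too long. Beyond the saddle point both distances settle, with C3-C9 measuring 1.55 Å at the product end of the path and C7-C4 measuring 1.54 Å.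

Energies need a convention: the level is ωB97M-V/def2-TZVP//B3LYP-D3(BJ)/def2-SVP in the gas phase and the energies are given in electronic energy, unless something else is named; a barrier is counted from the separated molecules. At the level of the geometry itself the climb splits into parts, and the 21.7 kcal/mol of electronic energy to distort partner A, the 12.0 kcal/mol of electronic energy to distort partner B and the electronic interaction energy of -20.4 kcal/mol between them add up to the barrier of 13.3 kcal/mol in electronic energy above the separated molecules at B3LYP-D3(BJ)/def2-SVP in the gas phase. The reaction as a whole shows a -42.3 kcal/mol reaction energy in electronic energy between the separate, relaxed molecules of the two sides at ωB97M-V/def2-TZVP//B3LYP-D3(BJ)/def2-SVP in the gas phase. The refined energies at the same geometry yield a barrier of 19.1 kcal/mol in electronic energy above the separated molecules at ωB97M-V/def2-TZVP//B3LYP-D3(BJ)/def2-SVP in the gas phase. Concerning this height, the blind forecast of 20.5 kcal/mol for the barrier in electronic energy above the separated molecules at ωB97M-V/def2-TZVP//B3LYP-D3(BJ)/def2-SVP in the gas phase came out 1.4 kcal/mol too high, which counts as a hit.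

What remains is how far the bonding has come at the saddle point, and this calls for a definition: by bond order is meant the Wiberg bond order in the IAO basis, by charge the IAO charge, at B3LYP-D3(BJ)/def2-SVP. The two new bonds carry a C3-C9 bond order of 0.39 at the transition state and a C7-C4 bond order of 0.36. Inside partner A the analysis finds a C3-C2 bond order of 1.46, a C5-C7 bond order of 1.46 and a C2-C5 bond order of 1.37. The double bond of partner B stands with a C9-C4 bond order of 1.35. Put as progress, on average the two forming bonds stand at 38% of their change in bond order. On the position of the saddle point along the path, the blind forecast that the transition state would be central does not hold: this is an early transition state.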